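Notes on this one, for later. The forecaster could see the two structures, which bonds change, the level, the medium and what was being asked. It saw no number from the calculation.

The step as drawn: `C=CC[N:5]=[N+:3]=[N-:1].FC[C:9]#[CH:7]>>C=CC[n:5]1[n:3][n:1][c:9](CF)[cH:7]1`.

As drawn, from left to right, this step is a 1,3-dipolar cycloaddition of an azide to an alkyne.

Partner A is `C=CC[N:5]=[N+:3]=[N-:1]`, which bears N1, N3 and N5, and partner B is `[CH:7]#[C:9]CF`, which bears C7 and C9.

Reading the drawing: N5 carries the allyl group and N1 is the terminal nitrogen of the azide. N3 sits between N1 and N5 in the azide and stays between them in the ring. C7 is the terminal alkyne carbon with its hydrogen, and C9 carries the fluoromethyl group. Two bonds form, N5-C7 and N1-C9. The product is drawn with a five-membered ring. The allyl chain keeps its carbon-carbon double bond in the product, and the fluoromethyl group stays on C9.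

From these structures the forecaster mistook N1 for the more nucleophilic end of the azide and N5 for the electrophilic end, when in an azide the substituted nitrogen is the nucleophilic end and the terminal nitrogen the electrophilic one. It reasoned that the fluoromethyl group would make C9 the more electrophilic carbon and that C7 would be the better nucleophilic partner. So the forecaster expected the N1-C9 bond to be somewhat more advanced than N5-C7 at the transition state. The shorter of the two distances should be N1-C9, with N5-C7 the longer one.

For the barrier, the forecaster judged the allyl group too remote to count for much. It thought the fluoromethyl group not strongly conjugating, and it thought the alkyne only mildly activated. The barrier was expected to be typical of an uncatalysed reaction with such an alkyne.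

On the look of the transition state, the forecaster pictured the partners still far apart compared with the product bonds. It pictured the azide already bending toward the ring geometry. It concluded that the transition state would be central.

Now the calculation, lengths to begin with. The optimised structure has N5-C7 measuring 2.16 Å at the transition state. The forecast of 2.27 Å for N5-C7 came out 0.11 Å too long, which counts as a hit. Turning to the carbon that bears the fluoromethyl group, the computed structure has N1-C9 measuring 2.23 Å. The forecast of 2.15 Å for N1-C9 came out 0.08 Å too short, which counts as a hit. N1-C9 at the transition state, 2.23 Å, is longer than N5-C7, 2.16 Å. The forecast that N1-C9 would be the shorter of the two does not hold. For scale, the path finishes with N5-C7 measuring 1.36 Å at the product end of the path and N1-C9 measuring 1.36 Å.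

Next question: how much bond is there at that point? Charges are IAO charges and bond orders are Wiberg bond orders in the IAO basis, at B3LYP-D3(BJ)/def2-SVP. The saddle point carries an N5-C7 bond order of 0.29 at the transition state beside an N1-C9 bond order of 0.27. The azide and the alkyne themselves show an N3-N1 bond order of 2.13 and a C7-C9 bond order of 2.54.

How far have the new bonds come? N5-C7 has covered 23% of the way to its product bond order, and N1-C9 has covered 20% of the way to its product bond order. At the transition state, N5-C7 and N1-C9 are about equally far along. The two forming bonds have made 21% of their change in bond order on average at the transition state. The blind forecast that the transition state would be central does not hold: this is an early transition state. The path runs in one stage, and along the path N5-C7 and N1-C9 change together.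

Energies now. What follows is electronic energy at ωB97M-V/def2-TZVP on geometries from B3LYP-D3(BJ)/def2-SVP in the gas phase, with each barrier counted from the complex of the two partners, wherever nothing else is named. Reshaping each partner has its price: the electronic distortion energy of partner A at B3LYP-D3(BJ)/def2-SVP in the gas phase, 17.3 kcal/mol, is larger than that of partner B, 6.9 kcal/mol. Against that cost stands an electronic interaction energy of -13.2 kcal/mol between the two distorted partners at the transition state at B3LYP-D3(BJ)/def2-SVP in the gas phase. The path as a whole comes with a -73.7 kcal/mol reaction energy at ωB97M-V/def2-TZVP//B3LYP-D3(BJ)/def2-SVP in the gas phase, in electronic energy, between the minima at the two ends of the path.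

How high is the climb itself? With the saddle point and the minima on both sides kept as optimised at B3LYP-D3(BJ)/def2-SVP, the barrier in electronic energy above the complex of the two partners in the gas phase comes to 16.1 kcal/mol at B3LYP-D3(BJ)/def2-SVP, 18.5 kcal/mol at B3LYP-D3(BJ)/def2-TZVP, 19.6 kcal/mol at M06-2X/6-31G(d), 15.5 kcal/mol at PBE0-D3(BJ)/def2-SVP and 20.4 kcal/mol at ωB97M-V/def2-TZVP. The blind forecast of 16.5 kcal/mol for the barrier in electronic energy above the complex of the two partners at ωB97M-V/def2-TZVP//B3LYP-D3(BJ)/def2-SVP in the gas phase came out 3.9 kcal/mol too low.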